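The ring of atoms in which the bonds change is assembled from the two molecules of this reaction: `O=C[c:5]1[cH:9][cH:8]o[cH:1]1.c1csc([CH:2]=[O:7])c1>>O=C[C:5]1=[CH:9][C@@H:8]2O[C@H:1]1[O:7][C@@H:2]2c1cccs1`. The step drawn here, read from left to right, is a hetero-Diels-Alder reaction of a diene with a heterodienophile. At the saddle point the reacting atoms form a ring of six atoms, C8, C9, C5, C1, O7 and C2, and the transition state is the endo one. The diene is a furan ring carrying a formyl group at C5; its termini, C1 and C8, are both bonded to the ring oxygen, C1 is bonded to C5, and C9 links C8 to C5. The heterodienophile is the carbonyl group of a thiophene carbaldehyde: C2 is the aldehyde carbon, bonded to a thiophene ring carbon next to sulfur and bearing one hydrogen, and O7 is its oxygen. Two bonds form, C8-C2 and C1-O7. C2-O7 drops to a single bond, as do C5-C1 and C8-C9, while C9-C5 rises to a double bond. In the product the furan oxygen bridges C1 and C8. C1 now bears two oxygens, that bridge and O7, with one hydrogen; C8 bears the bridge, one hydrogen and the new link to C2; C2 bears O7, the thiophene ring and one hydrogen. B3LYP-D3(BJ)/def2-SVP for energies, geometries and harmonic frequencies alike, ideal gases at 298.15 K and 1 atm each; in this class two molecules meet at the saddle point, and barriers count from the separated molecules. From electronic to Gibbs free energy a barrier adds three changes: zero-point energy, thermal enthalpy, and entropy times minus the temperature. This step has an electronic barrier of 27.4 kcal/mol; in free energy it stands at 41.3 kcal/mol: a correction of +13.9 kcal/mol. Taken alone the entropy term amounts to +13.4 kcal/mol; joining two freely moving molecules into one unit at the saddle point trades translation and rotation for vibration. 630 steps of the class are counted: their median correction is +15.1 kcal/mol, and four of five run from +14.2 kcal/mol to +15.9 kcal/mol; this step's correction lies under that range. The rule to carry over: electronic barrier plus 15.1 kcal/mol gives the barrier in free energy, within 0.9 kcal/mol for at least four in five counted steps. Checked on this step itself: 42.5 kcal/mol from the rule, 41.3 kcal/mol from the calculation, a distance of 1.2 kcal/mol, outside the margin.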